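`C1CC(C(NO)=O)(S(=O)(=O)c2ccc(cc2)N2CC[CH:3]([CH2:5]C2)[C:1](=[O:6])[N:7]([CH3:2])[CH2:4]C=C)CCO1`

The part that moves is the bond C1-N7 in this molecule: `C1CC(C(NO)=O)(S(=O)(=O)c2ccc(cc2)N2CC[CH:3]([CH2:5]C2)[C:1](=[O:6])[N:7]([CH3:2])[CH2:4]C=C)CCO1`. The step is a turn around the bond from carbon to nitrogen of a tertiary amide. The nitrogen N7 carries a methyl group, C2, and an allyl group joined through its methylene, C4. The carbonyl carbon C1 holds O6 and the ring carbon C3 of a piperidine, whose own nitrogen bears a benzene ring. A sulfone links that benzene ring to a tetrahydropyran carbon that also carries a hydroxamic acid. The coordinates and energies were produced by the neural network potential OrbMol v2.

The forecaster began with the axis C1-N7 as a partial double bond, with the lone pair on N7 spread into the carbonyl, and reasoned that a quarter turn broke that overlap and that the barrier was mostly lost resonance. A plain dialkyl amide in the gas phase set the opening estimate. The ring carbon C3 crowded whichever nitrogen group sat across from O6, which strained the planar form and eased at the transition state, and the forecaster trimmed the estimate a little for that. The distant aryl sulfone and hydroxamic acid were judged negligible, and the vinyl arm was thought free to turn away from any crowding. In the first minimum C4 lay beside the small O6 while C2 faced C3, and in the second minimum they swapped, which placed the end slightly above the start, by little, as the vinyl arm could swing clear. At the transition state the forecaster pictured N7 pyramidalising and the axis stretching as it lost its double-bond character.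

The scale is gas-phase electronic energy, from the starting form, if nothing else is said. The calculation finds a saddle point 17.1 kcal/mol above the start in electronic energy, and it gives a barrier of 16.2 kcal/mol in free energy at 298 K, Grimme's treatment of low modes. The path was traced from one initial conformer. The guess of 15.0 kcal/mol for the barrier in electronic energy lay 2.1 kcal/mol too low. 18.9 kcal/mol in electronic energy for the reverse step completes the energy profile. The potential mimics ωB97M-V/def2-TZVPD. The step ends 1.8 kcal/mol below its start in electronic energy. In free energy at 298 K the end lies at -1.6 kcal/mol against the start. For end minus start in electronic energy the guess was 0.4 kcal/mol, 2.2 kcal/mol too high.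

C4 and C2 trade places: C4 is on the side of O6 in the first minimum, C2 in the second minimum. The torsion O6-C1-N7-C4 reads 58° in the transition structure, against about 10° in the first minimum and about 175° in the second minimum. At the transition state the torsion angle O6-C1-N7-C2 comes to -67°; it is about 180° in the first minimum and about 0° in the second minimum. At the transition state both groups on N7 lean toward O6, one on each face of the carbonyl plane. C1-N7 reads 1.44 Å in the transition state, against 1.36 Å in the first minimum and 1.36 Å in the second minimum. The guess for the axis at the saddle point, 1.45 Å, proved 0.01 Å too long. The angle sum at N7 goes from 359° in the first minimum to about 335° at the transition state and to 360° in the second minimum. C1-C3 turns as well on the way: the torsion angle N7-C1-C3-C5 runs from about 70° through -59° in the transition structure to about 175°. In the first minimum C1-C3 is 1.53 Å, at the transition state 1.51 Å, in the second minimum 1.53 Å. Just one of the two ways over the top was followed.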